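How high is the barrier for `CC(=O)O/[C:8](=[CH:4]/[C:6](C)=[O:5])[CH3:3]>>CC(=O)O[C:8](/[CH:4]=[C:6](/C)[OH:5])=[CH2:3]`, and how far does that number differ from one level of theory to another?

Begin with the bonds that have to be made and broken. H3-O5 forms and H3-C3 breaks: the hydrogen H3 leaves the methyl carbon C3 and comes to rest on the carbonyl oxygen O5. Now read the chain that joins these two atoms. C3 is bonded to C8, which also carries the acetoxy group. C8 is double-bonded to C4, C4 is bonded to C6, and C6 carries a methyl group and the carbonyl oxygen O5. Going from the left side of the drawing to the right, C3-C8 rises to a double bond and C4-C6 rises to a double bond, while C8-C4 drops to a single bond and C6-O5 drops to a single bond. The acetoxy group stays on C8 and the methyl group stays on C6.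

As drawn, from left to right, this step is a [1,5] sigmatropic shift of hydrogen from a methyl group, cis to the carbonyl group, to the oxygen of an enone or enal, giving a dienol.

The chain C3, C8, C4, C6, O5 has five atoms, and H3 passes from one end of it to the other. The saddle point and the minima on both sides were optimised at B3LYP-D3(BJ)/def2-SVP. The two other levels here are single points on those geometries. So three questions stand open. How high does the saddle point lie at the level of the geometries? What barrier does each of the other levels give? And what does each level give for the energy between reactant and product?

Unless something else is named, barriers are counted from the reactant at its lowest located minimum and given in electronic energy, in the gas phase, at B3LYP-D3(BJ)/def2-SVP.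

Take the level of the geometries to begin with. The path from the reactant to the product passes over a barrier that comes to 27.4 kcal/mol in electronic energy above the reactant at its lowest located minimum at B3LYP-D3(BJ)/def2-SVP in the gas phase. The two ends of the path are separated by a reaction energy of 9.4 kcal/mol in electronic energy between the reactant and the product, each at its lowest located minimum at B3LYP-D3(BJ)/def2-SVP in the gas phase.

Turn now to the first of the single-point levels. The step comes out with a barrier that comes to 29.1 kcal/mol in electronic energy above the reactant at its lowest located minimum at M06-2X/def2-TZVP//B3LYP-D3(BJ)/def2-SVP in the gas phase. With B3LYP-D3(BJ)/def2-SVP as the reference, M06-2X/def2-TZVP//B3LYP-D3(BJ)/def2-SVP gives a barrier, counted from the reactant at its lowest located minimum, that is 1.7 kcal/mol higher, in electronic energy in the gas phase. The two ends of the path are separated by a reaction energy of 7.8 kcal/mol in electronic energy between the reactant and the product, each at its lowest located minimum at M06-2X/def2-TZVP//B3LYP-D3(BJ)/def2-SVP in the gas phase.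

One level remains, and the same questions go to it: what barrier, what shift, what reaction energy? The step comes out with a barrier that comes to 30.2 kcal/mol in electronic energy above the reactant at its lowest located minimum at ωB97X-D/6-311+G(d,p)//B3LYP-D3(BJ)/def2-SVP in the gas phase. With B3LYP-D3(BJ)/def2-SVP as the reference, ωB97X-D/6-311+G(d,p)//B3LYP-D3(BJ)/def2-SVP gives a barrier, counted from the reactant at its lowest located minimum, that is 2.8 kcal/mol higher, in electronic energy in the gas phase. The two ends of the path are separated by a reaction energy of 10.2 kcal/mol in electronic energy between the reactant and the product, each at its lowest located minimum at ωB97X-D/6-311+G(d,p)//B3LYP-D3(BJ)/def2-SVP in the gas phase.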